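Let us start with what stands on the board. Our reactant is `[H]/N=C(\OO)C(C)CC`, and with labels on the reacting atoms it is `[H]/[N:1]=[C:2](\OO)[CH:6](C)[CH2:4][CH3:3]`. N1 is an imine nitrogen that carries one hydrogen and is doubly bonded to C2. C2 also bears the hydroperoxy group and is joined to C6. C6 carries a methyl group and an ethyl chain, C4 and then C3, and H3 is one of the hydrogens on the terminal carbon C3. The products are `C/C=C(\N)OO` and `C=C`.

Now we read off the changes. N1-H3 forms. C3-H3 breaks. C6-C4 breaks. C4-C3 rises to a double bond, which gives us ethylene. C6-C2 rises to a double bond, and C2-N1 drops to a single bond. If we trace N1, C2, C6, C4, C3 and H3 round, the reacting atoms make a ring of six.

What would one expect from the drawing alone? The forecaster pictured all six changes as a single cyclic event, so it expected only one transition state and no intermediate. On the height, the forecaster reasoned that a carbon-carbon single bond and a carbon-hydrogen bond of a plain methyl group must both be given up. It thought that the two new pi bonds would repay this poorly. It expected the imine nitrogen, the hydroperoxy group and the methyl on C6 to ease the climb only somewhat. On the timing, the forecaster thought that the hydrogen would move sooner than the heavy atoms, so that C3-H3 should change before C6-C4. It pictured H3 midway between its two partners with the carbon-carbon bond stretched, and it guessed a central transition state.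

Before we walk the path we fix our conventions: barriers are counted from the minimum at the reactant end of the path; unless something else is named they are given in electronic energy, in the gas phase, at B3LYP-D3(BJ)/def2-SVP. And for the bonds, by bond order is meant the Wiberg bond order in the IAO basis, by charge the IAO charge.

We begin at the reactant end and ask where H3 stands relative to N1 and to C3, and how long the bond to the ethyl chain is. The calculation gives that at 1% of the stretch of the path in which the bonds change the electronic energy at B3LYP-D3(BJ)/def2-SVP in the gas phase is 15.4 kcal/mol above the minimum at the reactant end of the path, with N1-H3 at 1.90 Å (bond order 0.05), C3-H3 at 1.09 Å (0.90), C6-C4 at 1.65 Å (0.94).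

Next we ask how high the top of the path is. The calculation gives a barrier of 56.8 kcal/mol in electronic energy above the minimum at the reactant end of the path at B3LYP-D3(BJ)/def2-SVP in the gas phase. On the same geometries, the second method gives a barrier of 64.1 kcal/mol in electronic energy above the minimum at the reactant end of the path at ωB97M-V/def2-TZVP//B3LYP-D3(BJ)/def2-SVP in the gas phase. On the height: the blind forecast of 47.0 kcal/mol for the barrier in electronic energy above the minimum at the reactant end of the path at B3LYP-D3(BJ)/def2-SVP in the gas phase came out 9.8 kcal/mol too low.

Where does that top lie along the path? In the calculation the transition state comes at 52% of the stretch of the path in which the bonds change. On its position: the blind forecast that the transition state would be central does not hold: judged by how far the bond changes have come, the transition state is late.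

Do the hydrogen transfer and the carbon-carbon cleavage come one after the other? The calculation finds that C3-H3 reaches half of its change at 47% of the stretch of the path in which the bonds change, and that C6-C4 reaches half of its change at 51% of that stretch. On the sequence: the blind forecast that C3-H3 would change before C6-C4 along the path stays open: the calculation does not settle it.

Then we go to the product end and look at the same three distances again, now asking what is left between ethylene and the rest. There at 97% of the stretch of the path in which the bonds change the electronic energy at B3LYP-D3(BJ)/def2-SVP in the gas phase is 44.5 kcal/mol above the minimum at the reactant end of the path, with N1-H3 at 1.03 Å (bond order 0.86), C3-H3 at 2.07 Å (0.04), C6-C4 at 2.55 Å (0.08).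

One question remains, the shape of the whole path: the blind forecast that the path would run in one stage holds: the path has a single stage.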